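In `C/[N:4]=[CH:6]/[CH:8]=[CH:5]\[O:2][C:9](=O)c1ccccc1>>C[N:4](/[CH:6]=[CH:8]\[CH:5]=[O:2])[C:9](=O)c1ccccc1`, the bond to make is N4-C9 and the bond to break is O2-C9. As drawn, from left to right, this step is a 1,5-shift of an acyl group from oxygen to nitrogen.

The starting material, `C/[N:4]=[CH:6]/[CH:8]=[CH:5]\[O:2][C:9](=O)c1ccccc1`, is an imine and an enol ester in one molecule. Read it along the chain from the nitrogen end. N4 carries a methyl group and is double-bonded to C6. C6 carries one hydrogen and is joined by a single bond to C8. C8 carries one hydrogen and is double-bonded to C5. C5 carries one hydrogen and the ester oxygen O2, and O2 is bonded to C9, the carbonyl carbon of a benzoyl group. The five atoms N4, C6, C8, C5 and O2 make up the chain, with the methyl group at one end and the benzoyl group at the other.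

The product, `C[N:4](/[CH:6]=[CH:8]\[CH:5]=[O:2])[C:9](=O)c1ccccc1`, is built from the same atoms. N4 now carries the methyl group, the benzoyl group and a single bond to C6, which makes it an amide nitrogen. At the other end of the chain, C5 and O2 have become an aldehyde, with C5 keeping its hydrogen.

C9 is the carbon that changes partners. It keeps its carbonyl oxygen and its phenyl ring in both structures, and its third bond goes to O2 on one side of the arrow and to N4 on the other.

The chain has to rewrite its own bonds for the valences to come out right. N4-C6 drops to a single bond, C6-C8 rises to a double bond, C8-C5 drops to a single bond, and C5-O2 rises to a double bond.

Apart from their hydrogens, the three chain carbons C6, C8 and C5 bear no substituents. The groups at the reacting atoms are therefore the methyl group on N4 and the phenyl ring and carbonyl oxygen on C9. No atom in either structure carries a formal charge.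

Energies are electronic, at B3LYP-D3(BJ)/def2-SVP in the gas phase, counted from the minimum at the reactant end of the path; how far a bond has come means the share made of its change in Wiberg bond order between the path's two ends. 8.4 kcal/mol is the barrier, -5.5 kcal/mol the reaction energy. The saddle point in numbers: N4-C9 1.83 Å (bond order 0.47) and O2-C9 1.55 Å (bond order 0.69). There the two forming and breaking bonds have come 38% of their way on the mean; in its class, 35 steps computed alike, the median is 37% and eight of ten lie between 31% and 41%: this step lies inside that span. Halved at the median of their reaction energies, -6.4 kcal/mol, these steps show a median of 35% at the saddle points of the more downhill half and of 37% in the other half: in this class the bonds have come less far at the saddle points of the more downhill steps; this step is of the less downhill half. Three classes computed alike, in the order of their median reaction energies, each with that median and with the median of how far the bonds have come at its saddle points: 104 steps of the kind a 1,5-electrocyclisation of a C-vinyl azomethine ylide: -41.0 kcal/mol, 31%; 49 steps of the kind a 1,3-dipolar cycloaddition of a nitrile oxide to an imine: -33.2 kcal/mol, 24%; this step's own class, 35 steps: -6.4 kcal/mol, 37%. On a next step of this step's class allow for 6 points to either side of the class's median: eight of ten or more of its steps lie within that; less far the more downhill that next step is.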